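Two new bonds have to be made in `O=[C:5]=[CH2:1].CC(Cl)=[C:4]=[O:2]>>C/C(Cl)=[C:4]1\[CH2:1][C:5](=O)[O:2]1`: C1-C4 forms and C5-O2 forms. C1-C5 drops to a single bond, and C4-O2 drops to a single bond.

Where do these atoms sit? You can read that straight off the reactants. `[CH2:1]=[C:5]=O` is a chain of three heavy atoms, a methylene end, a central carbon and an oxygen, joined by two double bonds. C1 is that methylene end and C5 is the central carbon. `CC(Cl)=[C:4]=[O:2]` is built on a chain of the same kind, with a methyl group and a chlorine on the end carbon in place of the two hydrogens. C4 is its central carbon and O2 its oxygen.

What does each atom hold in the product? Count the bonds with me. C1 starts with two hydrogens and a double bond to C5; in the product it has its two hydrogens and single bonds to C5 and C4. C5 keeps its double bond to the unlabelled oxygen and carries single bonds to C1 and O2. C4 starts with two double bonds, one to O2 and one to the carbon bearing the methyl group and the chlorine. In the product the double bond to that carbon still stands, and single bonds run to O2 and C1. O2 starts with its double bond to C4 and ends with single bonds to C4 and C5.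

Now look at the whole product. `C/C(Cl)=C1\CC(=O)O1` holds a four-membered ring of three carbons and one oxygen. One ring carbon carries a carbonyl oxygen, one is a methylene, and one carries a double bond to the carbon with the methyl group and the chlorine. No drawn species carries a formal charge, and the bonds to the methyl group and the chlorine do not change.

How high is the saddle point that links these structures?

Each number in a solvent rests on single points at the gas-phase geometries, in electronic energy at B3LYP-D3(BJ)/def2-SVP, and is set against the gas phase; the barrier is counted from the complex of the two partners; up to 0.5 kcal/mol counts as about the same.

For this step the calculation arrives at a barrier of 20.7 kcal/mol in the gas phase.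

The conductor-like model lowers the barrier by 10.2 kcal/mol in acetonitrile and lowers it by 5.2 kcal/mol in toluene.

SMD lowers the barrier by 10.8 kcal/mol in acetonitrile and lowers it by 5.3 kcal/mol in toluene.

The two continuum models part most for acetonitrile: SMD gives a barrier 0.6 kcal/mol lower than the conductor-like model.

By charge is meant the IAO charge.

The labelled atoms are, as drawn, the methylene carbon C1 and the central carbon C5 of one partner and the central carbon C4 and the oxygen O2 of the other, and the bonds that change at them are C1-C4 and C5-O2, which form, and C1-C5 and C4-O2, which drop to single bonds.

At the transition state the labelled atoms bear about as much charge, signs aside, as at the reactant end of the path.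

In every 100 steps computed alike whose labelled atoms bear about as much charge, signs aside, at the transition state, acetonitrile in the conductor-like model lowers the barrier in 51, raises it in 16 and leaves it about the same in 33: this step belongs to the 51 with the lower barrier; in SMD acetonitrile lowers this step's barrier.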